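The ring in which the bonds change at the transition state has five atoms, and they come from the two reactants of `C[Si](C)(C)[C:3]#[N+:7][O-:6].C[C:5](F)=[CH2:4]>>C[Si](C)(C)[C:3]1=[N:7][O:6][C@:5](C)(F)[CH2:4]1`.

Which atoms are they? The nitrile oxide `C[Si](C)(C)[C:3]#[N+:7][O-:6]` brings three in a row: C3, which carries the trimethylsilyl group, then N7, then O6. As drawn, C3 and N7 share a triple bond, N7 bears a formal positive charge and O6 a formal negative charge. The alkene `[CH2:4]=[C:5](C)F` brings the other two: C4, its methylene end, and C5, which carries a methyl group and a fluorine atom. C4 and C5 share a double bond.

Which end of the one reactant meets which end of the other? C3 meets the methylene carbon C4, and O6 meets C5, the carbon with the fluorine atom. C3-C4 forms and O6-C5 forms, both in the same step.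

What becomes of the bonds already there? C3-N7 drops to a double bond. C4-C5 drops to a single bond. N7-O6 is drawn as a single bond on both sides, and the drawing of the product shows no formal charge on N7 or O6.

What stands at the end? The product `C[C@@:5]1(F)[CH2:4][C:3]([Si](C)(C)C)=[N:7][O:6]1` is a closed ring that runs from C3 to N7, O6, C5 and C4 and back to C3. C3 holds the trimethylsilyl group and a double bond to N7. C5 has four different neighbours: O6, C4, the methyl group and the fluorine atom. C4 is a methylene group between C3 and C5.

How high is the barrier of this step? Each number in a solvent rests on single points at the gas-phase geometries, in electronic energy at B3LYP-D3(BJ)/def2-SVP, and is set against the gas phase; the barrier is counted from the complex of the two partners; up to 0.5 kcal/mol counts as about the same. In the calculation the step has a barrier of 23.4 kcal/mol in the gas phase.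

In acetonitrile the conductor-like model lowers the barrier by 1.0 kcal/mol and SMD lowers it by 1.7 kcal/mol. In toluene the conductor-like model lowers the barrier by 0.5 kcal/mol and SMD lowers it by 0.7 kcal/mol: the first counts as about the same as in the gas phase. Between the two solvents in the conductor-like model the barrier differs by 0.5 kcal/mol, which counts as about the same.

Charges are IAO charges. The labelled atoms are C3, N7 and O6 of the nitrile oxide and C4 and C5 of the alkene: C3-C4 and O6-C5 form, C3-N7 drops to a double bond, C4-C5 drops to a single bond, and N7-O6 is drawn single on both sides. Signs aside, the labelled atoms bear 0.18 e less charge at the transition state than at the reactant end of the path. In every 100 steps computed alike whose labelled atoms bear over 0.10 e less charge, signs aside, at the transition state, acetonitrile in the conductor-like model lowers the barrier in 31, raises it in 33 and leaves it about the same in 36: this step belongs to the 31 with the lower barrier; in SMD acetonitrile lowers this step's barrier.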